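A: How high is the barrier for this step?

B: Start with the drawing. `[Pd+:5](<-[P:6](C(C)C)(C(C)C)C(C)C)([c:4]1n(c(C(=O)NCc2ccccc2OCC(C)C)c(C)c1CC)C)<-[OH:1][B-:2](O)(O)[c:3]1ccc(cc1)F>>[Pd:5](<-[P:6](C(C)C)(C(C)C)C(C)C)([c:3]1ccc(F)cc1)([c:4]1n(C)c(C(=O)NCc2ccccc2OCC(C)C)c(c1CC)C)<-[OH:1][B:2](O)O` The step is the transmetalation of an aryl boronate to palladium. Palladium Pd5 carries P6, the pyrrole carbon C4 and O1, and boron B2 carries O1, further hydroxy oxygens and the fluorophenyl carbon C3. The pyrrole ring at C4 also bears ethyl, methyl and amide groups. P6 belongs to triisopropylphosphine. The drawing leaves it out, but C3 bridges B2 and Pd5 from the start. Pd5-C3 forms and C3-B2 breaks.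

A: What supplied the numbers?

B: Both geometries and energies stem from OrbMol v2, which is a neural network potential.

A: Tell me the blind forecast first.

B: The forecaster saw a cationic palladium already holding the phosphine, the electron-rich pyrrolyl carbon and the borate oxygen, with C3 leaning in opposite P6, and judged that no ligand had to leave and that the aryl group merely slid from B2 to Pd5 through a compact ring of Pd5, O1, B2 and C3. It reasoned that an electron-rich borate carbon and a cationic metal let charge flow readily, but that C3 had to end opposite a strongly donating phosphine, while the isopropyl groups and the pyrrolyl group crowded the site and the aryl ring had to twist upright, and on that balance it settled on a modest barrier. It then took the collapse of charge separation in the gas phase and the strong new metal-carbon bond to carry the step well downhill. Boron, it thought, relaxed to a planar neutral acid held only weakly through O1 opposite C4, and that weak contact and the strain between the neighbouring aryl groups limited the gain. It placed the saddle point early to central, with the forming bond already well along and the breaking bond stretched only part of the way, as a favourable step did not need to break it far.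

A: And the calculation?

B: The scale is gas-phase electronic energy, from the starting form. The path climbs over an 11.8 kcal/mol barrier. The path was followed from a single initial conformer. The guess for the barrier, 11.0 kcal/mol, was 0.8 kcal/mol too low. The step ends 1.2 kcal/mol below its start. That leaves 13.0 kcal/mol for the reverse step. For end minus start the guess stood at -14.0 kcal/mol, 12.8 kcal/mol too low.

A: How did the geometry move?

B: At the outset Pd5-C3 is 2.33 Å, at the top 2.15 Å, at the finish 2.03 Å. The guess for the forming bond at the transition state, 2.20 Å, lay 0.05 Å too long. C3-B2 moves from 1.65 Å at the outset to 1.99 Å at the top. On the breaking bond at the saddle point the forecaster gave 1.85 Å, which is 0.14 Å too short. Around Pd5, C3 faces P6 and O1 faces C4 at the top. The total of the angles between the oxygens at B2 goes from 329° at the outset to 342° at the top and to 360° at the finish. B2-O1 is 1.55 Å at the outset, 1.47 Å at the top and 1.40 Å at the finish. The angle C3-Pd5-O1 is 69° at the outset, 80° at the top and 87° at the finish. Pd5-C4 is 1.97 Å at the outset, 1.98 Å at the top and 1.97 Å at the finish. Pd5-O1 runs from 2.13 Å at the outset to 2.17 Å at the top.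

A: What target stands behind those energies?

B: The potential approximates ωB97M-V/def2-TZVPD.

A: What lies outside this step?

B: The earlier and later steps of the cycle were not calculated.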